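`F[C:5]F.CN(C)C(=O)[CH:3]=[C:4](C)C`

The bonds to be made or changed are C5-C4, C5-C3 and C4-C3, in the reaction as drawn: `F[C:5]F.CN(C)C(=O)[CH:3]=[C:4](C)C>>CN(C)C(=O)[C@H:3]1[C:5](F)(F)[C:4]1(C)C`. The step drawn here, read from left to right, is an addition of a singlet carbene to an alkene (cyclopropanation). On the left stand two molecules. The first is difluorocarbene, `F[C:5]F`, whose carbon C5 carries two fluorine atoms and is bonded to nothing else. The second, `C[C:4](C)=[CH:3]C(=O)N(C)C`, is an alkene with its double bond between C3 and C4. C3 carries one hydrogen and the carbonyl carbon of a dimethylamide group, and C4 carries two methyl groups. On the right stands one molecule, the cyclopropane `CN(C)C(=O)[C@@H:3]1[C:4](C)(C)[C:5]1(F)F`, which holds every atom of the two molecules on the left. C5-C4 and C5-C3 are its new bonds, each joining the carbene carbon to an alkene carbon, and C4-C3 drops to a single bond. The three-membered ring consists of C3, C4 and C5. C3 is a stereocentre of the product, drawn with one configuration; C4 and C5 each carry two identical substituents and are not stereocentres. The energies are electronic, in the gas phase; a reaction energy is the difference between the separate, relaxed molecules of the two sides; one set of geometries, optimised at B3LYP-D3(BJ)/def2-SVP, serves both levels. From B3LYP/def2-SVP to B3LYP-D3(BJ)/def2-SVP this step's reaction energy goes from -50.3 kcal/mol to -54.9 kcal/mol: a shift of -4.6 kcal/mol. Among the 153 steps counted for this class, the shift has a median of -4.2 kcal/mol, eight of ten from -7.0 kcal/mol to -3.4 kcal/mol; among those counted, this step lies inside that span. For a further step of this class, take 4.2 kcal/mol off its reaction energy at B3LYP/def2-SVP to estimate the one at B3LYP-D3(BJ)/def2-SVP, give or take 2.8 kcal/mol (how far that span reaches from its median); what the margin covers is the shift's spread among the counted steps, not the error of either level; the margin, 2.8 kcal/mol, is more than half of the median's 4.2 kcal/mol: the rule tells which way the reaction energy shifts rather than by how much. For this step the rule yields -50.3 kcal/mol less 4.2 kcal/mol, that is -54.5 kcal/mol, against -54.9 kcal/mol at B3LYP-D3(BJ)/def2-SVP, a gap of 0.4 kcal/mol, inside the margin; taken over unchanged, the value at B3LYP/def2-SVP would lie 4.6 kcal/mol from the one at B3LYP-D3(BJ)/def2-SVP.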